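The forecaster thought of a group transfer on first seeing these two structures, with one carbon-hydrogen bond expected to add across the ends of a conjugated chain.

Let me name the molecules for you. Partner A is `O[CH2:1]O`, which bears C1 and H1, and partner B is `C=[C:6]=[CH:5][CH:8]=[CH2:7]`, which bears C5, C6, C7 and C8.

What has to happen, if you read only the drawn structures? H1 leaves C1 and settles on C7, the methylene end of the chain, while C1 attaches to C6, the central carbon of the allene. So C1-H1 breaks, C7-H1 forms and C1-C6 forms. Along the chain, C6-C5 drops to a single bond, C7-C8 drops to a single bond, and C5-C8 rises to a double bond. You can trace the ring yourself: the reacting atoms C1, H1, C7, C8, C5 and C6 form a ring of six atoms at the transition state.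

How high should the climb be? The forecaster reasoned that the two hydroxyl groups on C1 would make H1 somewhat hydridic. It reasoned, mistakenly, that C1 would then act more willingly as a nucleophile toward C6, when in fact a carbon that gives up a hydride becomes more electrophilic. It judged a saturated carbon-hydrogen bond to be a poor hydrogen donor next to an enol or an allylic position. It argued that a strong sigma bond would have to break while both new bonds formed. The forecaster expected a barrier above typical ene reactions and below thermal retro-ene cleavages of unactivated hydrocarbons.

What about the shape of the saddle point? The forecaster expected the migrating hydrogen to be stretched away from C1, and it expected the carbon-carbon distance to stay long. It reasoned that carbon-carbon bonding would trail the motion of hydrogen in such transfers. The forecaster concluded that the transition state would be central.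

Now turn to the calculation, and take the breaking bond to begin with. The optimised structures have C1-H1 measuring 1.10 Å at the reactant end of the path and C1-H1 measuring 1.46 Å at the transition state. The forecast of 1.38 Å for C1-H1 came out 0.08 Å too short, which counts as a hit.

What of the new carbon-carbon bond? The computed path has C1-C6 measuring 1.52 Å at the product end of the path and C1-C6 measuring 2.40 Å at the transition state. The forecast of 2.20 Å for C1-C6 came out 0.20 Å too short.

And the new home of the hydrogen? On C7 you find C7-H1 measuring 1.31 Å and C7-H1 measuring 1.10 Å at the product end of the path.

Does the path pause anywhere on the way? The path has a single stage. Its saddle point has a single imaginary frequency of 1284i cm-1. Which bonds carry that motion? Of the stretching of the three forming and breaking bonds in the imaginary mode, C1-H1 makes up 52%. Of the stretching of the three forming and breaking bonds in the imaginary mode, C7-H1 makes up 48%. Of the stretching of the three forming and breaking bonds in the imaginary mode, C1-C6 makes up 0%.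

To say how far each bond has come, you need a convention: the bond orders are of Wiberg's kind, in the IAO basis and the charges are IAO charges, at B3LYP-D3(BJ)/def2-SVP. The three bonds of the ring that form or break stand at C7-H1 with a bond order of 0.53 at the transition state, C1-H1 with a bond order of 0.38 and C1-C6 with a bond order of 0.29. The chain carries C6-C5 with a bond order of 1.49, C5-C8 with a bond order of 1.42 and C7-C8 with a bond order of 1.33.

How far is that along the way? C1-H1 has covered 59% of the way to its product bond order. C7-H1 has covered 57% of the way to its product bond order. C1-C6 has covered 30% of the way to its product bond order. On average the three forming and breaking bonds stand at 49% of their change in bond order. The calculation also assigns a synchronicity of 0.80 at the transition state.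

Where, then, does that leave the transition state on the path? The blind forecast that the transition state would be central holds: the transition state is central.

Energies come next, with one convention to fix: barriers are counted from the complex of the two partners; unless something else is named they are given in electronic energy, in the gas phase, at ωB97M-V/def2-TZVP//B3LYP-D3(BJ)/def2-SVP. Across the whole step, you get a reaction energy in electronic energy between the minima at the two ends of the path at ωB97M-V/def2-TZVP//B3LYP-D3(BJ)/def2-SVP in the gas phase that comes to -31.1 kcal/mol.

What does it cost to bend the two partners into the shape of the saddle point? The electronic distortion energy of partner B at B3LYP-D3(BJ)/def2-SVP in the gas phase, 35.7 kcal/mol, is smaller than that of partner A, 41.1 kcal/mol. Set beside the interaction of the partners, the 41.1 kcal/mol of electronic energy to distort partner A, the 35.7 kcal/mol of electronic energy to distort partner B and the electronic interaction energy of -29.4 kcal/mol between them add up to the barrier of 47.4 kcal/mol in electronic energy above the separated molecules at B3LYP-D3(BJ)/def2-SVP in the gas phase. Counted from the complex, the climb comes to a barrier of 53.6 kcal/mol in electronic energy above the complex of the two partners at B3LYP-D3(BJ)/def2-SVP in the gas phase. One caution: in a basis of this size each partner borrows the other's basis functions once the two are close, which lowers the complex and the transition state by a few kcal/mol against the separated molecules (basis-set superposition).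

Which pair of frontier orbitals lies closer? The gap from the HOMO of partner B to the LUMO of partner A at B3LYP-D3(BJ)/def2-SVP, 7.8 eV, is larger than the gap from the HOMO of partner A to the LUMO of partner B at B3LYP-D3(BJ)/def2-SVP, 6.7 eV.

How high, finally, is the climb from the complex? On the same structures you get a barrier of 58.3 kcal/mol in electronic energy above the complex of the two partners at M06-2X/def2-TZVP//B3LYP-D3(BJ)/def2-SVP in the gas phase. Next to it stands a barrier of 58.5 kcal/mol in electronic energy above the complex of the two partners at ωB97M-V/def2-TZVP//B3LYP-D3(BJ)/def2-SVP in the gas phase. The blind forecast of 35.0 kcal/mol for the barrier in electronic energy above the complex of the two partners at ωB97M-V/def2-TZVP//B3LYP-D3(BJ)/def2-SVP in the gas phase came out 23.5 kcal/mol too low.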